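Exam question: for the ring closure `C[C:6](/[C:7](O)=[CH:3]\N)=[C:5](/C)N>>C[C:6]1=[C:7](O)[CH:3](N)[C:5]1(C)N`, which bonds change, what barrier does each of two kinds of calculation give, where does this step stand among the steps classed with it, and what allowance does that give for a next step of that class? C5-C3 forms between the two end carbons of the chain, C7-C3 drops to a single bond, C6-C5 drops to a single bond, and C7-C6 rises to a double bond. The steps classed with this one are steps that start from one molecule, taken from a public data set and computed anew; they share one pattern of bonds with it: a carbon-carbon bond forms, a carbon-carbon single bond becomes a double bond and two carbon-carbon double bonds become single bonds. The class takes in which changing bonds share an atom and leaves out all else in a structure; in size the members go up to 10 non-hydrogen atoms. The reactant is an open-chain diene of four carbons, running C3, C7, C6, C5, with C7-C3 and C6-C5 drawn as its double bonds and C7-C6 as the single bond between them. The two ends of the diene each carry an amino group: C3 has a hydrogen beside it and C5 a methyl group. The inner carbons C7 and C6 carry a hydroxyl group and a methyl group respectively. The product is a four-membered carbocycle. In it C3 and C5 are saturated ring carbons joined by the new bond, each now with four single bonds, and C7 and C6 share the ring's double bond. Barriers from the minimum at the reactant end of the path, in electronic energy, in the gas phase, on geometries optimised at B3LYP-D3(BJ)/def2-SVP. From M06-2X/def2-TZVP to ωB97M-V/def2-TZVP this step's barrier goes from 43.1 kcal/mol to 41.7 kcal/mol: by -1.4 kcal/mol. For that change the class's median is -1.5 kcal/mol over 388 steps computed alike; eight of ten lie between -1.9 kcal/mol and -1.1 kcal/mol; this step lies inside that span. The barrier at ωB97M-V/def2-TZVP of a next step computed alike is estimated by its barrier at M06-2X/def2-TZVP with the class's median added, give or take 0.4 kcal/mol: of the steps counted, eight of ten or more bear that out. With nothing added this step's barriers at M06-2X/def2-TZVP and at ωB97M-V/def2-TZVP lie 1.4 kcal/mol apart; with the median added the sum reads 41.6 kcal/mol and misses by 0.1 kcal/mol: within the allowance. This step is itself among the 388 steps counted.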